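`O=C1C[C:1]2(O[CH2:4]2)[CH2:2]1`

Bonds to make and break, by label: C4-H2, C2-H2 and C1-C4, in `O=C1C[C:1]2(O[CH2:4]2)[CH2:2]1>>O=C1C[C:1](O[CH3:4])=[CH:2]1`. The class of this step gathers steps that start from one molecule, drawn from two public data sets and recomputed alike, in each of which, as here, a carbon-hydrogen bond forms, a carbon-carbon bond breaks, a carbon-hydrogen bond breaks and a carbon-carbon single bond becomes a double bond. In the steps of one class the same bonds change and the same ones share an atom; the members have at most 10 non-hydrogen atoms.

The reactant is a spiro compound, a cyclobutanone that shares its ring carbon C1 with an epoxide. The four-membered ring runs from the carbonyl carbon through a methylene group to C1, on to C2 and back to the carbonyl carbon, which puts C1 across the ring from the carbonyl. C1 bears no hydrogen; besides its two ring neighbours it is bonded to the epoxide oxygen and to C4. C4 is the epoxide's methylene carbon. C2 is a methylene carbon too, and H2 is one of its two hydrogens. Two bonds break: C2-H2, which gives up H2, and C1-C4, which opens the epoxide. C4-H2 forms, taking H2 onto C4. At the saddle point the reacting atoms C1, C2, H2 and C4 form a ring of four atoms. The product is a cyclobutenone: C1-C2 rises to a double bond, C1 bears a methoxy group whose methyl carbon is C4, and C2 bears a single hydrogen.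

Geometries from B3LYP-D3(BJ)/def2-SVP; on them electronic energies in the gas phase, barriers from the minimum at the reactant end of the path. +3.0 kcal/mol: by so much this step's barrier moves from B3LYP-D3(BJ)/def2-SVP, 83.0 kcal/mol, to ωB97M-V/def2-TZVP, 86.0 kcal/mol. Its class, 309 steps computed alike, has a median of +2.7 kcal/mol for that change, with eight of ten from +0.1 kcal/mol to +5.4 kcal/mol: this step lies inside that span. For a next step of this class computed alike, add the class's median to its barrier at B3LYP-D3(BJ)/def2-SVP and allow 2.7 kcal/mol either way for the barrier at ωB97M-V/def2-TZVP: of the steps counted, eight of ten or more bear that out. Left as it stands, this step's 83.0 kcal/mol at B3LYP-D3(BJ)/def2-SVP lies 3.0 kcal/mol from its barrier at ωB97M-V/def2-TZVP; the class's median added gives a sum of 85.7 kcal/mol, 0.3 kcal/mol away: within the allowance. This step is itself among the 309 steps counted.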